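Question: for the step `N#C[C:7]1=[C:10](Cl)[O:6][C:2](=[O:4])[C:3]1=[O:8]>>N#C[C:7]([C:10](Cl)=[O:6])=[C:3]=[O:8].[C-:2]#[O+:4]`, how high is the barrier, how long are the two breaking bonds at the transition state, and where on the path does that transition state stand?

The forecaster pictured C2 leaving the ring as carbon monoxide in one motion, with its two ring bonds giving way unequally. It reasoned that O6-C2 should run ahead and stretch strongly, since O6 could relax into a carbonyl with C10 as soon as that bond loosened. The forecaster expected C2-C3 to lag and to stretch less, since the forming ketene would need O6 to release C2 first. It thought the ring itself and the repulsion between the adjacent carbonyl groups should ease the climb. The forecaster judged that the cyano and chloro substituents would make the product ketene comfortable, and that both effects should keep the barrier down. The forecaster reasoned that both bonds would be partly broken and the product geometry only partly formed, and that the transition state should be central.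

The step drawn here, read from left to right, is a loss of carbon monoxide from a furan-2,3-dione to an alpha-oxoketene.

The drawn structures fix the bond changes. O6-C2 and C2-C3 break, and C2 departs with O4 as carbon monoxide, with C2-O4 rising from a double to a triple bond. In the open chain that remains, O6-C10 and C3-C7 each rise to a double bond, while C7-C10 drops to a single bond. C3 ends as the ketene carbon, and C10 keeps its chlorine.

The cost of this comes next. For the energies, the level is ωB97M-V/def2-TZVP//B3LYP-D3(BJ)/def2-SVP in the gas phase and the energies are given in electronic energy, unless something else is named; a barrier is counted from the reactant at its lowest located minimum. The calculation gives a barrier of 18.5 kcal/mol in electronic energy above the reactant at its lowest located minimum at ωB97M-V/def2-TZVP//B3LYP-D3(BJ)/def2-SVP in the gas phase. The blind forecast of 31.0 kcal/mol for the barrier in electronic energy above the reactant at its lowest located minimum at ωB97M-V/def2-TZVP//B3LYP-D3(BJ)/def2-SVP in the gas phase lies 12.5 kcal/mol over the calculated value. For the whole step it has a reaction energy of 5.0 kcal/mol in electronic energy between the separate, relaxed molecules of the two sides at ωB97M-V/def2-TZVP//B3LYP-D3(BJ)/def2-SVP in the gas phase.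

The geometry of the saddle point comes next, beginning with the carbon-oxygen bond. The reactant has an O6-C2 distance of 1.42 Å at the reactant end of the path. The optimised transition state has an O6-C2 distance of 2.20 Å at the transition state. The forecast of 1.95 Å for O6-C2 is 0.25 Å shorter than the calculated value. The carbon-carbon bond to the leaving carbon is the other one to examine. Its starting value is a C2-C3 distance of 1.56 Å at the reactant end of the path. The transition state shows a C2-C3 distance of 2.00 Å at the transition state. The forecast of 1.72 Å for C2-C3 is 0.28 Å shorter than the calculated value.

That structure has a single imaginary frequency of 249i cm-1. Its motion divides between the two ring bonds: O6-C2 makes up 21% of the stretching of the two breaking bonds in the imaginary mode, and C2-C3 makes up 79% of the stretching of the two breaking bonds in the imaginary mode. Seen from end to end, the path runs in one stage.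

Electron counts and bond orders come next. The charges are IAO charges and the bond orders are of Wiberg's kind, in the IAO basis, at B3LYP-D3(BJ)/def2-SVP. For the leaving carbon the calculation has 0.47 e on C2 at the reactant end of the path, then 0.32 e on C2 at the transition state. For the ring oxygen it has -0.29 e on O6 at the reactant end of the path, then -0.37 e on O6 at the transition state. For the two bonds that break, the bond order of C2-C3 at the transition state, 0.41, is larger than that of O6-C2, 0.16. At the transition state, O6-C2 is further along than C2-C3. Among the bonds of the forming chain there stand an O6-C10 bond order of 1.70 at the transition state, a C3-C7 bond order of 1.34 and a C3-O8 bond order of 1.98. The leaving carbon monoxide has a C2-O4 bond order of 2.46, and the chain retains a C7-C10 bond order of 1.13.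

How far have the bonds come? O6-C2 has covered 83% of the way to its product bond order, and C2-C3 has covered 53% of the way to its product bond order. On average the two breaking bonds stand at 68% of their change in bond order. As to the place of the transition state on the path, the blind forecast that the transition state would be central does not hold: this is a late transition state.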